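Bonds first: in `C[C:4](=[CH2:1])[C:5](c1cccnc1)=[N+:3]=[N-:7]>>C[C:4]1=[C:5](c2cccnc2)[N:3]=[N:7][CH2:1]1`, C1-N7 has to be made, and no bond has to be broken outright. As drawn, from left to right, this step is a 1,5-electrocyclisation of a vinyldiazo compound to a 3H-pyrazole.

The reactant is an open chain. C1 is a terminal methylene, double-bonded to C4. C4 carries a methyl group and a single bond to C5. C5 carries a pyridine ring, attached through the carbon meta to the ring nitrogen, and is double-bonded to N3. N3 has a formal plus charge and is double-bonded to N7, which has a formal minus charge. The two ends of the chain, C1 and N7, are the atoms that join. C1-C4 drops to a single bond, C4-C5 rises to a double bond, and the carbon-nitrogen double bond at C5 becomes a single bond. The product has a new five-membered ring made of C1, C4, C5, N3 and N7, and both formal charges are gone. C1 is now a saturated ring carbon between C4 and N7.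

On geometries from B3LYP-D3(BJ)/def2-SVP throughout: electronic energies in the gas phase, with barriers from the reactant at its lowest located minimum. At M06-2X/def2-TZVP this step's barrier is 29.1 kcal/mol, at ωB97M-V/def2-TZVP 25.9 kcal/mol: a move by -3.2 kcal/mol. Over 65 steps of the class, computed alike, that change has a median of -3.4 kcal/mol; its middle eight tenths run from -3.8 kcal/mol to -3.0 kcal/mol: this step lies inside that span. The barrier at M06-2X/def2-TZVP with the class's median added came within 0.4 kcal/mol of the barrier at ωB97M-V/def2-TZVP in eight of ten or more of these steps: allow for as much on a next step of the class. With nothing added this step's barrier at M06-2X/def2-TZVP lies 3.2 kcal/mol from the one at ωB97M-V/def2-TZVP; the class's median brings it to 25.7 kcal/mol, which is 0.2 kcal/mol off: within the allowance. This step does not belong to the 65 steps counted.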